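`C[C:4](=[C:1]=N)/[CH:5]=[CH:7]/N`

Which of C7-C1, C4-C1, C4-C5 and C5-C7 are made and which change order in `C[C:4](=[C:1]=N)/[CH:5]=[CH:7]/N>>[H]/N=[C:1]1/[C:4](C)=[CH:5][CH:7]1N`, and what barrier does the step carry?

Sorted by what happens to the bonds, this step stands with steps that start from one molecule, from a public data set, recomputed alike, in which likewise a carbon-carbon bond forms, a carbon-carbon single bond becomes a double bond and two carbon-carbon double bonds become single bonds. For the class it counts which bonds change and which of them share an atom, nothing else in the molecule; no member has more than 10 non-hydrogen atoms.

C7-C1 has to be made; it is the one bond that forms, and no bond breaks. C4-C1 drops to a single bond, C4-C5 rises to a double bond and C5-C7 drops to a single bond. The reactant is an open chain with two cumulated double bonds: C1 stands in the middle of them, double-bonded to C4 on one side and to a nitrogen bearing one hydrogen on the other. C4 carries a methyl group and is singly bonded to C5. C5 has one hydrogen and is double-bonded to C7, which carries one hydrogen and an amino group. C4 and the amino group stand trans across C5-C7. The four carbons run C1, C4, C5, C7 along the chain, and C1 and C7 are its ends. At the saddle point the reacting atoms form a ring of four atoms. New in the product is a ring of four carbon atoms, closed by C7-C1. C1 bears the nitrogen as an imine outside the ring, C4 the methyl group on the ring double bond to C5, and C7, now saturated, the amino group and one hydrogen.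

On geometries from B3LYP-D3(BJ)/def2-SVP throughout: electronic energies in the gas phase, with barriers from the minimum at the reactant end of the path. The barrier of this step: 28.1 kcal/mol at M06-2X/def2-TZVP; 26.4 kcal/mol at ωB97M-V/def2-TZVP; the move, -1.7 kcal/mol. The 388 steps of its class computed alike show -1.5 kcal/mol in the median for that change, eight of ten between -1.9 kcal/mol and -1.1 kcal/mol: this step lies inside that span. Take the barrier at M06-2X/def2-TZVP of a next step computed alike and add the median of its class; the barrier at ωB97M-V/def2-TZVP should lie within 0.4 kcal/mol of that: of the steps counted, eight of ten or more bear that out. Taken as it is, this step's barrier at M06-2X/def2-TZVP misses the one at ωB97M-V/def2-TZVP by 1.7 kcal/mol; adding the median gives 26.6 kcal/mol and leaves 0.2 kcal/mol: within the allowance. This step belongs to the 388 steps counted.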